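`C/[CH:6]=[CH:3]\[C:2](=[O:7])[NH:9]O`

Methyl on C6, hydroxyl on N9, carbonyl oxygen O7 on C2: that is what sits at and next to the reacting atoms in the step `C/[CH:6]=[CH:3]\[C:2](=[O:7])[NH:9]O>>C[CH:6]([CH:3]=[C:2]=[O:7])[NH:9]O`. Its class: steps of two public data sets, computed anew, in which bonds between the same elements form, break and change their order in the same pattern.

Notes on the reactant, `C/[CH:6]=[CH:3]\[C:2](=[O:7])[NH:9]O`. It is an open chain of four carbons ending in a hydroxamic acid: an amide whose nitrogen carries a hydroxyl group. C3 and C6 are joined by a carbon-carbon double bond, and each bears one hydrogen. As drawn, the methyl group and C2 stand cis across that double bond. C2 has no hydrogen; its three neighbours are C3, O7 and N9. N9 bears one hydrogen and the hydroxyl group. Neither side of the reaction carries a formal charge.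

Now the changes, reading one side against the other. N9-C2 breaks and N9-C6 forms. The nitrogen, with its hydrogen and hydroxyl group still attached, leaves the carbonyl carbon and lands on the alkene carbon two bonds along the chain. C3-C6 drops to a single bond. C2-C3 rises to a double bond. The carbon-oxygen double bond at C2 is drawn on both sides. Every labelled carbon and nitrogen keeps the hydrogens it started with, and the methyl and hydroxyl groups keep their own bonds.

New in the product, `C[CH:6]([CH:3]=[C:2]=[O:7])[NH:9]O`, is a ketene end, with C2 bearing only C3 and O7, and a saturated C6 that now bears the nitrogen. At the saddle point, N9, C2, C3 and C6 form a four-membered ring, and C2-O7 lies outside it.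

Geometries from B3LYP-D3(BJ)/def2-SVP; on them electronic energies in the gas phase, barriers from the minimum at the reactant end of the path. 51.6 kcal/mol at B3LYP/def2-SVP, 51.0 kcal/mol at B3LYP-D3(BJ)/def2-SVP: this step's barrier moves by -0.6 kcal/mol between the two. Of its class 181 steps are computed alike: for them that move has a median of -0.4 kcal/mol, and eight of ten lie between -1.1 kcal/mol and +0.1 kcal/mol: this step lies inside that span. The class's median move, -0.4 kcal/mol, is small: what counts on a next step of this class computed alike is the allowance: the barrier at B3LYP/def2-SVP with the median added came within 0.7 kcal/mol of the barrier at B3LYP-D3(BJ)/def2-SVP in eight of ten or more of these steps. On this step itself 51.6 kcal/mol with the median added gives 51.2 kcal/mol, 0.2 kcal/mol from the 51.0 kcal/mol at B3LYP-D3(BJ)/def2-SVP: within that allowance; taken as it is, the barrier at B3LYP/def2-SVP misses that at B3LYP-D3(BJ)/def2-SVP by 0.6 kcal/mol; this step is one of the 181 steps counted.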